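Reading along the drawing of `[CH2:5]=[C:1](C)[O:6][CH2:9]/[CH:3]=[CH:2]/C#N`, start at C1, which carries a methyl group, a double bond to the methylene end C5, and the ether oxygen O6. O6 links across to C9, a methylene carbon with two hydrogens. C9 is attached to C3, and C3 is double-bonded to C2; each of these two alkene carbons has one hydrogen. C2 also bears the cyano group, which stands trans to C9 across that double bond, as drawn. With labels on the reacting atoms, the molecule is `C[C:1](=[CH2:5])[O:6][CH2:9]/[CH:3]=[CH:2]/C#N`.

The six reacting atoms make a ring at the saddle point, running from C5 round through C1, O6, C9 and C3 to C2, and this ring is a boat. One molecule goes to one molecule: `C[C:1](=[CH2:5])[O:6][CH2:9]/[CH:3]=[CH:2]/C#N>>C[C:1]([CH2:5][C@H:2](C#N)[CH:3]=[CH2:9])=[O:6]`. The new carbon-carbon bond C5-C2 forms, joining the methylene end of the vinyl part to the carbon that bears the cyano group. In the same step O6-C9 breaks. Around the ring, C1-O6 rises to a double bond, C9-C3 rises to a double bond, C5-C1 drops to a single bond, and C3-C2 drops to a single bond.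

The product is `[CH2:9]=[CH:3][C@@H:2](C#N)[CH2:5][C:1](C)=[O:6]`. The methyl group stays on C1, now the carbonyl carbon of a methyl ketone, with O6 as its oxygen. C5 is a methylene between that carbonyl carbon and C2. The cyano group stays on C2, which also holds one hydrogen, C5 and C3. C3 and C9 make up a vinyl group on C2, with C9 as its methylene end. C2 now has four different groups on it and is a stereocentre, drawn as a single hand.

As drawn, this reaction is a Claisen-type [3,3]-sigmatropic rearrangement of an allyl vinyl or allyl aryl ether, sulfide or amine; a card of that class is counted over 42 such reactions that we have computed ourselves, each with a path that joins its two ends; all of them are computed here along the path that passes through a boat-shaped saddle point, start from a 2,6-disubstituted allyl vinyl ether, and vary in the (E) group on the end carbon of the allyl part, with a methyl group on the oxygen-bearing vinyl carbon. A barrier counts from the minimum at the reactant end of the path; all energies are electronic, at ωB97M-V/def2-TZVP//B3LYP-D3(BJ)/def2-SVP in the gas phase. The card's median barrier is 34.9 kcal/mol, and eight of ten of its barriers lie between 33.7 kcal/mol and 35.5 kcal/mol. With each member left out in turn, the median of the others misses its barrier by 0.5 kcal/mol on the mean and comes within two kcal/mol for 98% of them. The card's estimate for this reaction, made without it, comes to 34.9 kcal/mol. Calculated, the barrier is 36.4 kcal/mol. That lies over the upper end of the span of the card's middle eight tenths. The estimate is 1.5 kcal/mol too low; this miss is larger than the card's mean error, 0.5 kcal/mol. At the saddle point, C5-C2 measures 2.38 Å to 2.45 Å in eight of ten of the card's reactions, 2.42 Å by the card's estimate and 2.42 Å in the calculation; O6-C9 measures 1.93 Å to 2.02 Å in eight of ten of the card's reactions, 1.97 Å by the card's estimate and 1.97 Å in the calculation. The saddle point is central, judged by how far the bond changes have come.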